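`C[CH2:8][C@@H:7](CCC#N)[N+:9](C)(C)[O-:1]`

The bonds H8-O1, H8-C8 and C7-N9 are the ones to be made or broken in `C[CH2:8][C@@H:7](CCC#N)[N+:9](C)(C)[O-:1]>>C/[CH:8]=[CH:7]/CCC#N.C[N:9](C)[OH:1]`. As drawn, from left to right, this step is a Cope elimination. The reactant `C[CH2:8][C@@H:7](CCC#N)[N+:9](C)(C)[O-:1]` is an amine oxide: N9 carries a formal positive charge and is bonded to two methyl groups, C7 and O1, and O1 carries a formal negative charge. C7 is a stereocentre that bears one hydrogen, C8, N9 and a chain of two methylene groups ending in a cyano group. C8 is a methylene carbon that carries H8, a second hydrogen and a methyl group. H8 passes from C8 to O1: H8-C8 breaks and H8-O1 forms. C7-N9 breaks, and C8-C7 rises to a double bond. One product, `C/[CH:8]=[CH:7]/CCC#N`, is a nitrile whose double bond is drawn trans, with the methyl group on C8 and the cyano-bearing chain on C7. The other product, `C[N:9](C)[OH:1]`, is a hydroxylamine in which N9 is bonded to two methyl groups and to O1. Neither product carries a formal charge. Every structure stays as optimised in the gas phase; a solvent model changes the energy alone; the zero of every barrier is the reactant at its lowest located minimum; barriers are told in electronic energy, at B3LYP-D3(BJ)/def2-SVP. This step's barrier stands at 18.1 kcal/mol in the gas phase and at 20.6 kcal/mol in a conductor-like polarizable continuum model of toluene: the change of medium shifts the barrier by +2.5 kcal/mol. Taking the 86 counted steps of the class together, the median of the shifts is +2.4 kcal/mol, and +1.5 kcal/mol to +3.0 kcal/mol is the span of eight in ten; this step does not belong to those counted and lies within that span. Should a further step of the class come up, the estimate of the barrier in the conductor-like model of toluene is the value in the gas phase plus 2.4 kcal/mol; that estimate has a margin of 0.9 kcal/mol, the farthest that the span runs from its median; the margin is on the shift alone, not on how true the continuum model is. This step's barrier by the rule is 18.1 kcal/mol plus 2.4 kcal/mol, which is 20.5 kcal/mol, while the conductor-like model of toluene gives 20.6 kcal/mol; the gap, 0.1 kcal/mol, lies inside the margin; with nothing added the gap would be 2.5 kcal/mol. On the same geometries the more reliable ωB97M-V/def2-TZVP gives this step a gas-phase barrier of 28.1 kcal/mol.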